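`COC(=O)C[C@@:6]1(C)[CH2:7][N:9]1[N:5]=O`

Which ring bond gives way first when this compound falls apart, and how high is the climb?

Start with the drawing. The molecule holds a three-membered ring. Its atoms are C6, C7 and N9. C6 carries a methyl group and a methylene arm that ends in the methyl ester group, C7 is a bare methylene, and N9 carries the nitroso group through N5. Now the whole step: `COC(=O)C[C@@:6]1(C)[CH2:7][N:9]1[N:5]=O>>COC(=O)C[C:6](C)=[CH2:7].O=[N+:5]=[N-:9]`. The step drawn here, read from left to right, is a cheletropic loss of nitrous oxide from an N-nitrosoaziridine. Both C6-N9 and C7-N9 break, C6-C7 rises to a double bond, and N9-N5 rises to a double bond as N9 leaves with the nitroso group. So the ring's two bonds to nitrogen are the ones to watch, and C6 and C7 differ in what they carry. Do those two bonds stretch evenly, or does one go ahead of the other? How far has each come at the top of the path?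

The path opens with a C6-N9 distance of 1.45 Å at the reactant end of the path and a C7-N9 distance of 1.44 Å. The calculation then places the same two bonds at 2.03 Å for C6-N9 and 1.58 Å for C7-N9 at the transition state. To follow the progress of each bond, note that by bond order is meant the Wiberg bond order in the IAO basis, by charge the IAO charge, at B3LYP-D3(BJ)/def2-SVP. Along the path C6-N9 changes before C7-N9. C6-N9 stands at 59% of its change in bond order at the transition state, while C7-N9 stands at 18% of its change in bond order. The bond order of C7-N9 at the transition state, 0.78, is larger than that of C6-N9, 0.38.

Where does charge collect as the ring opens? C6 holds 0.14 e on C6 at the reactant end of the path and 0.19 e on C6 at the transition state. N9 holds -0.14 e on N9 at the reactant end of the path and -0.28 e on N9 at the transition state.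

Does the path pass through an intermediate, and where does the saddle point lie? Along the path the bonds change in one stage, and the saddle point is early.

That leaves the energy. Energies are given in electronic energy at ωB97M-V/def2-TZVP//B3LYP-D3(BJ)/def2-SVP in the gas phase, unless something else is named, and a barrier is counted from the minimum at the reactant end of the path. The climb comes out as a barrier of 25.9 kcal/mol in electronic energy above the minimum at the reactant end of the path at ωB97M-V/def2-TZVP//B3LYP-D3(BJ)/def2-SVP in the gas phase. The step closes with a -25.2 kcal/mol reaction energy in electronic energy between the minima at the two ends of the path at ωB97M-V/def2-TZVP//B3LYP-D3(BJ)/def2-SVP in the gas phase.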